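`OCC[OH:7].[N:4]#[N:2]`

Question: how high is the barrier for adding the O7-H7 bond of `OCC[OH:7]` across `[N:4]#[N:2]`, and what does the transition state look like?

The forecaster thought at once of how unwilling the nitrogen molecule should be to react. It reasoned that the triple bond is very strong and nonpolar, and that the lone pair on oxygen would find almost nothing to attack. The forecaster judged the alcohol to be a weak acid and a weak nucleophile, and it thought that the distant hydroxyl group would do nothing useful for the reacting oxygen. A small cyclic arrangement of the reacting atoms was expected to give poor orbital overlap. The forecaster argued further that strong bonds would be traded for weaker ones, so that the step should cost a great deal of energy. From this the forecaster concluded that the barrier should be very large and that the transition state should come late. The hydrogen was expected to be largely transferred at that point, with the new bond to nitrogen stretched only somewhat beyond its finished length, and the old bond to oxygen was expected to be clearly lengthened.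

Now the structures and the calculation. To fix the names, partner A is `OCC[OH:7]`, which bears H7 and O7, and partner B is `[N:4]#[N:2]`, which bears N2 and N4. As drawn, N2-H7 forms, O7-N4 forms and O7-H7 breaks, and the product is `[H]/N=N\OCCO`. The reacting atoms form a ring of four atoms at the transition state, and the path has a single stage.

The geometry comes next, starting with the hydrogen. The optimised saddle point has N2-H7 at 1.13 Å at the transition state, set against N2-H7 at 1.04 Å at the product end of the path. On this new bond to nitrogen, the blind forecast of 1.25 Å for N2-H7 at the transition state is 0.12 Å longer than the calculated value and counts as a hit. The bond that gives up the hydrogen starts as O7-H7 at 0.97 Å at the reactant end of the path, and the saddle point shows O7-H7 at 1.60 Å at the transition state. The forecast of 1.30 Å for O7-H7 is 0.30 Å shorter than the calculated value. The remaining new bond appears as O7-N4 at 1.91 Å, and the path ends with O7-N4 at 1.40 Å at the product end of the path. The motion across the saddle point has a single imaginary frequency of 746i cm-1, and of the stretching of the three forming and breaking bonds in the imaginary mode, O7-H7 makes up 83%.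

How far have the bonds come? A word on terms: by bond order is meant the Wiberg bond order in the IAO basis, by charge the IAO charge, at B3LYP-D3(BJ)/def2-SVP. In these terms O7-H7 stands at 75% of its change in bond order at the transition state, and N2-H7 stands at 73% of its change in bond order. For the bond from oxygen to nitrogen, O7-N4 stands at 52% of its change in bond order. Over all of them, the three forming and breaking bonds have made 67% of their change in bond order on average. As to where the saddle point lies on the path, the blind forecast that the transition state would be late holds: the transition state is late.

Finally the energies, for which the level is ωB97M-V/def2-TZVP//B3LYP-D3(BJ)/def2-SVP in the gas phase and the energies are given in electronic energy, unless something else is named; a barrier is counted from the complex of the two partners. The end points of the path are separated by a reaction energy of 69.1 kcal/mol in electronic energy between the minima at the two ends of the path at ωB97M-V/def2-TZVP//B3LYP-D3(BJ)/def2-SVP in the gas phase. The choice of functional matters: the barrier in electronic energy above the complex of the two partners in the gas phase, always with the saddle point and the minima on both sides as optimised at B3LYP-D3(BJ)/def2-SVP, comes to 86.2 kcal/mol at B3LYP-D3(BJ)/def2-SVP, 99.6 kcal/mol at M06-2X/def2-TZVP and 95.4 kcal/mol at ωB97M-V/def2-TZVP. Regarding the height of the climb, the blind forecast of 75.0 kcal/mol for the barrier in electronic energy above the complex of the two partners at ωB97M-V/def2-TZVP//B3LYP-D3(BJ)/def2-SVP in the gas phase lies 20.4 kcal/mol under the calculated value.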